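The forecaster thought of a cyclic ring opening on seeing the structures, with a bond of the small ring moving as part of a closed loop of atoms. Before any such picture can be tested, what exactly is drawn? Partner A is `NC[C:8]1([NH2:2])C[CH2:3]1`, which bears H2, N2, C3 and C8, and partner B is `[CH2:6]=[NH:7]`, which bears C6 and N7. In partner A, C8 carries the amino group with N2 and also an aminomethyl group, and C8 and C3 both belong to a three-membered ring. Partner B has a carbon-nitrogen double bond between C6 and N7. From the drawings, C3-C8 breaks and N2-H2 breaks, while C3-N7 forms and C6-H2 forms. C8-N2 rises to a double bond, and C6-N7 drops to a single bond. The reacting atoms H2, N2, C8, C3, N7 and C6 form a ring of six atoms at the transition state.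

What should such a step cost? The forecaster reasoned that the lone pair on N2 would push electron density into the breaking ring bond and gain a double bond in return. It expected the opening of the small ring to lower the cost further. The forecaster judged that breaking a carbon-carbon sigma bond along with a hydrogen shift should still exact a price. It guessed a figure for the barrier from that balance.

What should the saddle point look like? The forecaster expected C3-N7 to be long there and C6-H2 to be partly formed, and it guessed a length for each. It expected the ring bond to be partly stretched and the new bonds to be partly made. The forecaster concluded that the transition state should lie midway along the path.

Each of these claims needs its own number, and an energy means nothing until its terms are fixed. Unless something else is named, an energy here is an electronic energy at ωB97M-V/def2-TZVP on geometries from B3LYP-D3(BJ)/def2-SVP in the gas phase, and a barrier is counted from the complex of the two partners. How high, then, is the barrier? The barrier in electronic energy above the complex of the two partners in the gas phase, always with the saddle point and the minima on both sides as optimised at B3LYP-D3(BJ)/def2-SVP, comes to 60.1 kcal/mol at B3LYP-D3(BJ)/def2-SVP, 72.2 kcal/mol at M06-2X/def2-TZVP and 72.8 kcal/mol at ωB97M-V/def2-TZVP. The blind forecast of 35.0 kcal/mol for the barrier in electronic energy above the complex of the two partners at ωB97M-V/def2-TZVP//B3LYP-D3(BJ)/def2-SVP in the gas phase lies 37.8 kcal/mol under the calculated value. And the step as a whole? The calculation assigns it a reaction energy of -24.8 kcal/mol in electronic energy between the minima at the two ends of the path at ωB97M-V/def2-TZVP//B3LYP-D3(BJ)/def2-SVP in the gas phase.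

How is the cost shared between the two molecules? The electronic distortion energy of partner A at B3LYP-D3(BJ)/def2-SVP in the gas phase, 55.6 kcal/mol, is larger than that of partner B, 7.2 kcal/mol. Set against this stands an electronic interaction energy of -6.6 kcal/mol between the two distorted partners at the transition state at B3LYP-D3(BJ)/def2-SVP in the gas phase. Which pairing of frontier orbitals lies closer? The gap from the HOMO of partner A to the LUMO of partner B at B3LYP-D3(BJ)/def2-SVP, 5.6 eV, is smaller than the gap from the HOMO of partner B to the LUMO of partner A at B3LYP-D3(BJ)/def2-SVP, 8.7 eV.

Next comes the geometry, one bond at a time. The optimised saddle point has C6-H2 at 1.64 Å at the transition state, and the path ends with C6-H2 at 1.11 Å at the product end of the path. The blind forecast of 1.40 Å for C6-H2 at the transition state is 0.24 Å shorter than the calculated value. The other new bond is next: the same structure contains C3-N7 at 2.06 Å, and the path ends with C3-N7 at 1.45 Å at the product end of the path. The blind forecast of 2.10 Å for C3-N7 at the transition state is 0.04 Å longer than the calculated value and counts as a hit. What of the two bonds that must break? The path opens with N2-H2 at 1.02 Å at the reactant end of the path, and the saddle point has N2-H2 at 1.12 Å at the transition state. For the ring bond, the same two points give C3-C8 at 1.52 Å at the reactant end of the path and C3-C8 at 2.14 Å at the transition state.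

A second measure is needed beside the lengths. The charges are IAO charges and the bond orders are of Wiberg's kind, in the IAO basis, at B3LYP-D3(BJ)/def2-SVP. Does charge pass between the partners at the saddle point? Partner A has given up 0.22 e of charge at the transition state, and partner B has taken up 0.22 e of charge at the transition state. Where does it arrive? The computed charges set C6 with a charge of -0.07 e at the reactant end of the path beside C6 with a charge of -0.29 e at the transition state. Where does it leave? One atom to ask about is the amino nitrogen, with N2 with a charge of -0.54 e at the reactant end of the path beside N2 with a charge of -0.44 e at the transition state.

How far has each bond come? C3-N7 has covered 47% of the way to its product bond order, and C6-H2 has covered 23% of the way to its product bond order. C3-C8 has covered 62% of the way to its product bond order, and N2-H2 has covered 27% of the way to its product bond order. The four forming and breaking bonds have made 40% of their change in bond order on average. The same structure has a synchronicity of 0.75 at the transition state. Does the path pass through any stop on the way? Along the path the bonds change in one stage. As to the place of the saddle point along that path, the blind forecast that the transition state would be central does not hold: the saddle point is early.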